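`COC[C:9]1=[CH:6][CH2:7][S:2](=O)(=O)[C@H:5]1c1ccccc1`

The reactant is a five-membered cyclic sulfone with one carbon-carbon double bond in its ring. The sulfur atom S2 bears two oxygens and has two carbon neighbours in the ring: C7, a methylene, and C5, which carries a hydrogen and a phenyl group. C5 is bonded to C9, the ring carbon that bears the methoxymethyl group. C9 is joined by the ring double bond to C6, a carbon with one hydrogen, and C6 is bonded to C7. The phenyl group stands on a carbon bonded to sulfur, and the methoxymethyl group stands on the neighbouring ring carbon.

Drawn with labels on the reacting atoms, the step is `COC[C:9]1=[CH:6][CH2:7][S:2](=O)(=O)[C@H:5]1c1ccccc1>>COC/[C:9]([CH:6]=[CH2:7])=[CH:5]/c1ccccc1.O=[S:2]=O`. The step drawn here, read from left to right, is a cheletropic loss of sulfur dioxide from a 3-sulfolene to a diene. Two bonds break, C7-S2 and C5-S2, and S2 leaves with its two oxygens as sulfur dioxide. C7-C6 rises to a double bond, C9-C5 rises to a double bond, and C6-C9 drops to a single bond. The chain of C7, C6, C9 and C5 then carries the diene, with the phenyl group on C5 and the methoxymethyl group on C9. C5 is drawn as a stereocentre, and the C9-C5 double bond of the diene is drawn with a defined geometry. No bond of the phenyl ring or of the methoxymethyl group changes in the step.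

From the structures alone, one would expect no intermediate on this path. The forecaster reasoned that the diene would form directly once the sulfur fragment left, and it concluded that one concerted stage through one transition state would carry the whole step. The two breaking bonds looked unequal to the forecaster. The forecaster reasoned that the phenyl group would delocalize a developing radical or partial charge at C5, which should make C5-S2 cheaper to loosen than C7-S2. It concluded that C5-S2 would change before C7-S2 along the path. The forecaster argued that the cost of the barrier would lie in stretching two sigma bonds before the conjugation of the diene was established, and that the phenyl group would trim it. It expected the transition state near the middle of the path.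

The stretch of the path in which the bonds change is the part to follow, and the two carbon-sulfur bonds are the ones to watch in it. What follows is electronic energy at B3LYP-D3(BJ)/def2-SVP in the gas phase wherever nothing else is named, with each barrier counted from the minimum at the reactant end of the path. By bond order is meant the Wiberg bond order in the IAO basis, by charge the IAO charge. The sulfur atom and its two carbon neighbours are the place to look: 3% into the stretch of the path in which the bonds change, the electronic energy at B3LYP-D3(BJ)/def2-SVP in the gas phase stands at 5.0 kcal/mol above the minimum at the reactant end of the path; C7-S2 is 1.86 Å long (bond order 0.72), C5-S2 is 1.96 Å long (0.63).

Where does the transition state lie? The transition state lies at 50% of the stretch of the path in which the bonds change. The blind forecast that the transition state would be central holds: judged by how far the bond changes have come, the transition state is central. How long are the two carbon-sulfur bonds at that saddle point? 50% into the stretch of the path in which the bonds change, the electronic energy at B3LYP-D3(BJ)/def2-SVP in the gas phase stands at 17.2 kcal/mol above the minimum at the reactant end of the path; C7-S2 is 2.24 Å long (bond order 0.39), C5-S2 is 2.48 Å long (0.25). Reaching that saddle point costs a 17.2 kcal/mol barrier in electronic energy above the minimum at the reactant end of the path at B3LYP-D3(BJ)/def2-SVP in the gas phase. Beside it stands a 33.8 kcal/mol barrier in electronic energy above the minimum at the reactant end of the path at ωB97M-V/def2-TZVP//B3LYP-D3(BJ)/def2-SVP in the gas phase. Now the height of the climb: the blind forecast of 31.0 kcal/mol for the barrier in electronic energy above the minimum at the reactant end of the path at B3LYP-D3(BJ)/def2-SVP in the gas phase came out 13.8 kcal/mol too high.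

Do the two carbon-sulfur bonds change together or one after the other? On the phenyl side, C5-S2 is half changed at 39% of the stretch of the path in which the bonds change. On the methylene side, C7-S2 is half changed at 50% of that stretch. As to the sequence of the two bonds, the blind forecast that C5-S2 would change before C7-S2 along the path has the numbers leaning in its favour: they put C5-S2 ahead, though not by enough on every measure for a firm call. The forecast that the path would run in one stage holds: along the path the bonds change in one stage.

Further on, the same two bonds are the ones to look at: 76% into the stretch of the path in which the bonds change, the electronic energy at B3LYP-D3(BJ)/def2-SVP in the gas phase stands at 12.4 kcal/mol above the minimum at the reactant end of the path; C7-S2 is 2.58 Å long (bond order 0.14), C5-S2 is 2.72 Å long (0.09). At 76% of that stretch the path is not yet at its end: the energy there lies 8.7 kcal/mol above the minimum at the product end of the path. Last comes a reaction energy in electronic energy between the minima at the two ends of the path at B3LYP-D3(BJ)/def2-SVP in the gas phase that comes to 3.7 kcal/mol. With the geometries unchanged, a better level, ωB97M-V/def2-TZVP, gives this step a reaction energy of +16.5 kcal/mol.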